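The forecaster could see the two structures and the bonds that change, and it could see no number from the calculation. The step is drawn as `c1(c(cc(C#C[c:6]2[cH:10][c:3](c(OC)cc2)[O:1][CH2:2][CH:4]=[CH2:5])cc1OC)OC)OC>>C(c1cc(OC)c(OC)c(c1)OC)#C[C:6]1[C@H:10]([CH2:5][CH:4]=[CH2:2])[C:3](=[O:1])C(=CC=1)OC`.

What happens here is a Claisen shift of an allyl aryl ether.

What do the structures show? In the reactant O1 joins the ring carbon C3 to an allyl chain, with C2 bonded to O1, C4 in the middle and C5 as the terminal carbon. C10 is the ring carbon between C3 and C6, and it bears a hydrogen. C6 carries the arylethynyl group. In the product C10 bears the allyl chain through C5, and C3 is a carbonyl carbon. C5-C10 forms and C2-O1 breaks. O1-C3 and C4-C2 rise to double bonds, while C5-C4 drops to a single bond.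

What barrier did the structures suggest? The forecaster reasoned that the step would give up the intact benzene ring for a cyclohexadienone. It expected a barrier close to that of the parent allyl aryl ether, with nothing in the gas phase to stabilise a polar transition state. The forecaster judged that the arylethynyl group would add little, being slim. It might also offer slight stabilisation through conjugation with the developing dienone. The methoxy group next to C3 was thought to do little for C10, being meta to it. The forecaster assumed that the trimethoxyphenyl ring would be too remote to matter.

What shape was pictured for the transition state? The forecaster pictured a dissociative and fairly late structure. It expected bond breaking to run a little ahead of bond making. It expected C5-C10 to be longer than C2-O1, since the new bond should form late.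

How large is the barrier? The origin of the energies and structures is a neural network potential named OrbMol v2. The measure is gas-phase electronic energy, from the minimum at the start of the path. The calculation yields a 35.2 kcal/mol barrier. The blind guess of 36.0 kcal/mol for the barrier lies 0.8 kcal/mol over the calculated value. The step also carries a reaction energy of 6.0 kcal/mol, between the minima at either end. One initial conformer underlies the barrier.

What do the bonds look like at the transition state? Wiberg bond orders were computed with GFN2-xTB. The two bonds that form and break appear as C5-C10 with a bond order of 0.37 at the saddle and C2-O1 with a bond order of 0.34. Within the ring, the computed structure shows C3-C10 with a bond order of 1.22 and C10-C6 with a bond order of 1.18. Outside the ring, it has O1-C3 with a bond order of 1.44, C4-C2 with a bond order of 1.47 and C5-C4 with a bond order of 1.45.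

What are the lengths of the two bonds that form and break? The reactant has C2-O1 at 1.44 Å at the path's reactant end, and the saddle point has a C2-O1 separation of 2.03 Å at the transition state. The guess of 2.22 Å for C2-O1 is 0.19 Å longer than the calculated value. The product has C5-C10 of length 1.56 Å at the path's end, and the saddle point has a C5-C10 length of 2.13 Å at the saddle. The guess of 2.35 Å for C5-C10 is 0.22 Å longer than the calculated value. The potential approximates ωB97M-V in def2-TZVPD. The energy of the saddle point was lowered by three tenths of a kcal/mol, to agree with DFT on related steps.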